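`C[C:4]#[N+:6][CH-:10]/[CH:5]=[C:2](/c1ccccc1F)[CH3:7]`

A methyl group on C4 and an ortho-fluorophenyl group on C2 sit next to the reacting atoms in `C[C:4]#[N+:6][CH-:10]/[CH:5]=[C:2](/c1ccccc1F)[CH3:7]>>C/[CH:4]=[N:6]/[CH:10]=[CH:5]\[C:2](c1ccccc1F)=[CH2:7]`. The step drawn here, read from left to right, is a [1,6] shift of hydrogen from a methyl group, cis to the dipole on the far carbon of the vinyl group, to the nitrile carbon of a C-vinyl nitrile ylide, giving a 2-azatriene.

What does the reactant hold at each end of the shift? At one end, C4 is triple-bonded to N6, which bears a positive formal charge. N6 is joined to C10, a carbon with one hydrogen and a negative formal charge. At the other end, C10 is joined to C5, and C5 is double-bonded to C2. C2 bears the aryl group and the methyl carbon C7, which holds H7 among its three hydrogens.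

Which bonds change? H7-C4 forms and H7-C7 breaks. C7-C2 rises to a double bond, C5-C10 rises to a double bond, and C2-C5 drops to a single bond.

What is new in the product, `[CH2:7]=[C:2](/[CH:5]=[CH:10]\[N:6]=[CH:4]\C)c1ccccc1F`? C4 now bears the former H7 beside its methyl group and is double-bonded to N6. C7 has become a methylene end with two hydrogens, and the formal charges are gone.

On geometries from B3LYP-D3(BJ)/def2-SVP throughout: electronic energies in the gas phase, with barriers from the reactant at its lowest located minimum.

This step's barrier reads 15.7 kcal/mol at B3LYP/def2-SVP and 13.1 kcal/mol at B3LYP-D3(BJ)/def2-SVP, a move by -2.6 kcal/mol. The class's own record, 166 steps computed alike: a median move of -1.9 kcal/mol, eight of ten from -3.2 kcal/mol to -0.7 kcal/mol: this step lies inside that span. The barrier at B3LYP-D3(BJ)/def2-SVP of a next step computed alike is estimated by its barrier at B3LYP/def2-SVP with the class's median added, give or take 1.3 kcal/mol: no fewer than eight of ten counted steps lay within the allowance. By themselves this step's two barriers differ by 2.6 kcal/mol; the sum with the median, 13.8 kcal/mol, is 0.7 kcal/mol off, within the allowance. The 166 steps counted include this step.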